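Look at the open chain `C/[C:5](N)=[CH:2]/[C:4](C)=[CH:9]/O` and ask what sits on the reacting carbons. C5 carries a methyl group and an amino group. C9 carries a hydroxy group and one hydrogen. C2 has only a hydrogen, and C4 bears a methyl group. These four carbons make up a chain with two double bonds. In the product `C[C:5]1(N)[CH:2]=[C:4](C)[CH:9]1O` they make up a ring of four atoms. What has to happen? C5-C9 forms. C5-C2 drops to a single bond, C4-C2 rises to a double bond, and C4-C9 drops to a single bond. No bond breaks.

What would you expect from the drawings alone? A forecaster who saw only the structures reasoned that closing an open conjugated chain to a four-membered ring should cost energy. It reasoned that the amino and hydroxy groups would feed their lone pairs into the open chain, and that this help would be lost once C5 and C9 become saturated. The forecaster concluded that the product should lie above the reactant, so the transition state should come late. For the height, the forecaster reasoned that one should take the cost of the reverse ring opening and add the energy of the closure to it. The forecaster pictured the turning of the two ends and the making of the bond as one event, so the path should run in one stage.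

Now walk along the path with me. Two conventions come in here: barriers are counted from the minimum at the reactant end of the path; unless something else is named they are given in electronic energy, in the gas phase, at B3LYP-D3(BJ)/def2-SVP, and by bond order is meant the Wiberg bond order in the IAO basis.

Where do the two chain ends stand on the way up? The calculation gives this answer for the molecule: 26% into the stretch of the path in which the bonds change, the electronic energy at B3LYP-D3(BJ)/def2-SVP in the gas phase stands at 35.2 kcal/mol above the minimum at the reactant end of the path; C5-C9 is 2.46 Å long (bond order 0.16).

Keep your eye on the same pair of carbons and go on to the top. How high is it? The calculation gives a 43.7 kcal/mol barrier in electronic energy above the minimum at the reactant end of the path at B3LYP-D3(BJ)/def2-SVP in the gas phase. With the second method on the same geometry it gives a 44.2 kcal/mol barrier in electronic energy above the minimum at the reactant end of the path at ωB97M-V/def2-TZVP//B3LYP-D3(BJ)/def2-SVP in the gas phase. On the height, the blind forecast of 40.0 kcal/mol for the barrier in electronic energy above the minimum at the reactant end of the path at B3LYP-D3(BJ)/def2-SVP in the gas phase came out 3.7 kcal/mol too low.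

Where on the path does this top lie? According to the calculation, the transition state lies at 55% of the stretch of the path in which the bonds change. As for the new bond itself, C5-C9 is half changed at 56% of that stretch. On the position, the blind forecast that the transition state would be late does not hold: judged by how far the bond changes have come, the transition state is central.

Next, look at the two carbons beyond the top, on the product side, where the calculation finds that 74% into the stretch of the path in which the bonds change, the electronic energy at B3LYP-D3(BJ)/def2-SVP in the gas phase stands at 38.0 kcal/mol above the minimum at the reactant end of the path; C5-C9 is 1.95 Å long (bond order 0.71).

What remains is the shape of the whole path, and here the blind forecast that the path would run in one stage holds: the path has a single stage.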